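A: One reactant, two channels. The reactant is `[H]/N=[C:2]1\O[CH:6]=[CH:4]C[N:3]1C`, a six-membered ring in which C2 carries the exocyclic imine nitrogen and sits between the ring oxygen and N3, the nitrogen with the methyl group.

B: What do the two channels share?

A: In both, N3-C2 breaks, and in both the reacting atoms form a ring of four atoms at the saddle point. The partners differ. Channel 2 is `[H]/N=[C:2]1\O[CH:6]=[CH:4]C[N:3]1C>>[H]/N=[C:2]1\O[CH:6]1[CH:4]1C[N:3]1C`. There C2-C6 forms and N3-C4 forms, and the product is one molecule with two three-membered rings joined by the C6-C4 bond, which drops to a single bond.

B: And channel 1?

A: Channel 1 is `[H]/N=[C:2]1\[O:5][CH:6]=CC[N:3]1C>>C[N:3]1CC=[CH:6]1.N=[C:2]=[O:5]`. N3-C6 forms, C6-O5 breaks, and the product side holds two molecules: the four-membered ring `CN1C=CC1` and the fragment `N=[C:2]=[O:5]`, which takes C2 and O5 with it.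

B: Then the open questions. What are the lengths of the changing bonds at each saddle point? How far has the shared bond come beside its partners? How high is each barrier?

A: Geometry comes at the top of that list. For channel 2 the calculation gives C2-C6 at 1.64 Å and N3-C4 at 1.68 Å and N3-C2 at 1.61 Å at the transition state of channel 2.

B: Three distances inside one four-membered arrangement. How do the two bonds at N3 stand to each other?

A: The calculation finds that N3-C2 at the transition state of channel 2, 1.61 Å, is shorter than N3-C4, 1.68 Å.

B: Now channel 1.

A: There the calculation gives N3-C6 at 1.91 Å and C6-O5 at 1.84 Å and N3-C2 at 1.46 Å at the transition state of channel 1.

B: Before we talk of how far a bond has come, say what the yardstick is.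

A: A note on terms: by bond order is meant the Wiberg bond order in the IAO basis, by charge the IAO charge, at B3LYP-D3(BJ)/def2-SVP on the data set's geometries. In channel 2 the calculation finds that at the transition state of channel 2, N3-C2 is less advanced than C2-C6, and that at the transition state of channel 2, N3-C4 is further along than N3-C2.

B: Does the shared bond stand the same way in channel 1?

A: By the calculation, N3-C6 is further along than N3-C2 at the transition state of channel 1, and at the transition state of channel 1, N3-C2 is less advanced than C6-O5.

B: Where does each saddle point stand between its two sides?

A: The calculation finds that the transition state is central in both channels.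

B: What about charges on the four reacting atoms of channel 1, where a fragment splits off?

A: The calculation puts a charge of -0.47 e on O5 at the transition state of channel 1 and a charge of 0.42 e on C2.

B: Then the energies. State the convention.

A: For what comes next, the level is B3LYP-D3/TZVP in the gas phase and the energies are given in electronic energy, unless something else is named; a barrier is counted from the reactant as the data set optimised it on its own. The energies are the RGD1 data set's own, at B3LYP-D3/TZVP; the set assigned each saddle point to its reaction with a trained classifier and reports no path followed from any of them at a DFT level; bond orders and charges are ours, at B3LYP-D3(BJ)/def2-SVP on the data set's geometries.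

B: What does each product side cost?

A: The calculation finds that the reaction energy in electronic energy at B3LYP-D3/TZVP in the gas phase (between the molecules of the two sides, each as the data set optimised it on its own) on channel 1, 23.4 kcal/mol, is lower than that on channel 2, 46.6 kcal/mol.

B: And the barriers?

A: According to the calculation, going from channel 1 to channel 2 raises the barrier in electronic energy at B3LYP-D3/TZVP in the gas phase (above the reactant as the data set optimised it on its own) by 33.4 kcal/mol, from 71.2 kcal/mol to 104.6 kcal/mol.

B: The verdict, then?

A: By these computed barriers, channel 1 is favoured over channel 2, of the channels that the data set holds from this reactant.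

B: Back to the one bond that both channels break. How do its two saddle-point lengths stand side by side?

A: The calculation finds that N3-C2 at the transition state of channel 1, 1.46 Å, is shorter than that bond at the transition state of channel 2, 1.61 Å.

B: Does the N3-C2 distance at the transition state go along with the barrier here?

A: In this pair the lower barrier in electronic energy at B3LYP-D3/TZVP in the gas phase goes with the shorter N3-C2 distance at the transition state.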